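`CC[N:2](/[CH:8]=[N:5]/C(F)(F)F)[C:4](C)=O>>CC/[N:2]=[CH:8]/[N:5](C(F)(F)F)[C:4](C)=O`

`CC[N:2](/[CH:8]=[N:5]/C(F)F)[C:4](C)=O>>CC/[N:2]=[CH:8]/[N:5](C(F)F)[C:4](C)=O`

The two reactions shown share their class: either one, taken from left to right as drawn, is a 1,3-shift of an acyl group between the two nitrogens of an amidine.

One group separates the two structures: the trifluoromethyl member has a trifluoromethyl group on N5, and the difluoromethyl member has a difluoromethyl group on N5. On the left-hand side of each reaction stands an acylated amidine. Its N2 carries an ethyl group, an acetyl group attached through the carbonyl carbon C4, and C8, a carbon that bears one hydrogen; N5 carries the fluorinated group and is joined to C8 alone among the remaining atoms. On the right-hand side stands an isomer in which the ethyl group is the only substituent on N2 besides C8, while N5 carries the acetyl group, the fluorinated group and C8. For both members, the right-hand side has the C4-N5 bond, which is absent on the left-hand side, and the C4-N2 bond is gone. C8-N5 drops to a single bond, and N2-C8 rises to a double bond. The varied group therefore stands directly on a reacting atom, on both sides. On the right-hand side, N5 alone separates its carbon from C4.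

A reaction energy is, for both members, the difference between the reactant and the product, each at its lowest located minimum, left-hand side subtracted from right-hand side; the four numbers rest on the structures optimised at B3LYP-D3(BJ)/def2-SVP, on which the harmonic frequencies are computed at the same level; the reaction energies compared come from the single level B3LYP-D3(BJ)/def2-SVP, for the gas phase; reaction energies are ranked with their signs, the more negative being the lower, and not ranked at 1.0 kcal/mol or less apart; in the free energies the temperature is 298.15 K and each molecule is an ideal gas at 1 atm.

Taken in electronic energy, the reaction energy is 15.2 kcal/mol in the trifluoromethyl member's case and 6.7 kcal/mol in the difluoromethyl member's; the difference comes to 8.5 kcal/mol, and the lower value belongs to the difluoromethyl member.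

The trifluoromethyl member's reaction energy in free energy amounts to 14.2 kcal/mol, the difluoromethyl member's to 5.5 kcal/mol, so that the difluoromethyl member lies 8.7 kcal/mol lower.

The difluoromethyl member's reaction energy less the trifluoromethyl member's equals the energy of an exchange on paper, in which the difluoromethyl member's reaction runs forwards and the trifluoromethyl member's backwards.

On going from electronic energy to free energy the reaction energy of the trifluoromethyl member shifts by -1.0 kcal/mol, the one of the difluoromethyl member by -1.2 kcal/mol; the difference was -8.5 kcal/mol and becomes -8.7 kcal/mol: a change of 0.2 kcal/mol.

For this class the count runs over 70 pairs, which draw on 65 reactions: 0.5 kcal/mol is the median size of a difference's change, 0.4 kcal/mol that of a reaction energy's shift; in eight pairs out of ten the change is 0.9 kcal/mol or less; of 43 pairs with a lower member in electronic energy, that member is still the lower in free energy in 36, the other one in none, and the call is too close in 7; this pair is one of the pairs counted for the class.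

Given a further pair from this class, take the difference as it stands in electronic energy and use that value in free energy: eight pairs out of ten stay within 0.9 kcal/mol; the lower member stays the lower in 36 of 43 pairs that can be ranked; single reaction energies are shifted no more than differences in this class: 0.4 kcal/mol against 0.5 kcal/mol in the median; agreement between the two settings is counted; the accuracy of the harmonic treatment is a separate matter.

Carried over unchanged, this pair's difference would be off by 0.2 kcal/mol, within the 0.9 kcal/mol allowed; in electronic energy as in free energy, the lower reaction energy belongs to the difluoromethyl member.

How often such an estimate holds was counted on some computed cases of the class; for further cases it may hold less often.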